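The question: how high is the barrier of this step, how long are the two forming bonds at the transition state, and what kind of transition state is it? The forecaster saw the structures of the two molecules, the bonds that change, the level and the medium, and it saw no number of the calculation: no energy, no length, no charge. The step drawn here, read from left to right, is a [2+2] cycloaddition of two ketenes to a 4-alkylidene beta-lactone (the diketene type). Partner A is `CC(C)=[C:9]=[O:4]`, which bears O4 and C9, and partner B is `O=[C:5]=[CH:7]C(F)(F)F`, which bears C5 and C7.

C9 of partner A is doubly bonded to O4 and to the carbon that bears the two methyl groups. C5 of partner B is doubly bonded to its oxygen and to C7, and C7 bears the trifluoromethyl group. Two bonds must form, C7-C9 and C5-O4. C7-C5 drops to a single bond, and C9-O4 drops to a single bond. The product is drawn with a four-membered ring.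

The forecaster reasoned that the two methyl groups would make O4 a better donor, and that the trifluoromethyl group would make C5 strongly electrophilic. The forecaster argued that the main electronic interaction should be donation from O4 into C5. The forecaster expected C7-C9 to be the bond most developed at the transition state, because bonding between the two ketene carbons was what would lock the geometry. The oxygen approach to C5 should be longer and softer, so C5-O4 should stay long while C7-C9 would be the shorter forming bond. The forecaster assumed that ketene dimerisation would be fairly demanding, and that this matching of the oxygen of one partner with the electrophilic carbon of the other would lower the barrier noticeably. The forecaster concluded that with one bond partly made and the other scarcely begun the transition state would be central.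

The calculation locates a saddle point with a single imaginary frequency of 236i cm-1. As to the energies, unless something else is named, an energy here is an electronic energy at ωB97M-V/def2-TZVP on geometries from B3LYP-D3(BJ)/def2-SVP in the gas phase, and a barrier is counted from the separated molecules. A first figure for the climb is a 23.7 kcal/mol barrier in electronic energy above the separated molecules at B3LYP-D3(BJ)/def2-SVP in the gas phase. The second figure is a 29.7 kcal/mol barrier in electronic energy above the separated molecules at ωB97M-V/def2-TZVP//B3LYP-D3(BJ)/def2-SVP in the gas phase. The blind forecast of 23.0 kcal/mol for the barrier in electronic energy above the separated molecules at ωB97M-V/def2-TZVP//B3LYP-D3(BJ)/def2-SVP in the gas phase came out 6.7 kcal/mol too low. Once the ring is closed, the path arrives at a reaction energy in electronic energy between the separate, relaxed molecules of the two sides at ωB97M-V/def2-TZVP//B3LYP-D3(BJ)/def2-SVP in the gas phase that comes to -32.2 kcal/mol.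

Taken apart at the saddle point, the two partners each cost energy to deform, and the electronic distortion energy of partner B at B3LYP-D3(BJ)/def2-SVP in the gas phase, 15.0 kcal/mol, is smaller than that of partner A, 35.6 kcal/mol. Against this stands an electronic interaction energy of -26.8 kcal/mol between the two distorted partners at the transition state at B3LYP-D3(BJ)/def2-SVP in the gas phase. On the frontier orbitals, the gap from the HOMO of partner A to the LUMO of partner B at B3LYP-D3(BJ)/def2-SVP, 3.9 eV, is smaller than the gap from the HOMO of partner B to the LUMO of partner A at B3LYP-D3(BJ)/def2-SVP, 6.8 eV.

Next come the lengths. The optimised structure has C7-C9 measuring 1.59 Å at the transition state. The forecast of 2.10 Å for C7-C9 came out 0.51 Å too long. The other forming bond appears with C5-O4 measuring 2.48 Å. The forecast of 2.40 Å for C5-O4 came out 0.08 Å too short, which counts as a hit. For reference, the ring has C7-C9 measuring 1.51 Å at the product end of the path and C5-O4 measuring 1.38 Å.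

How far have the bonds come, and where has the charge gone? Here charges are IAO charges and bond orders are Wiberg bond orders in the IAO basis, at B3LYP-D3(BJ)/def2-SVP. The forming bonds show a bond order of 0.78 for C7-C9 at the transition state and a bond order of 0.16 for C5-O4. The two old double bonds show a bond order of 1.13 for C7-C5 and a bond order of 1.42 for C9-O4. C7 carries a charge of -0.42 e on C7 at the reactant end of the path and then a charge of -0.22 e on C7 at the transition state. O4 carries a charge of -0.31 e on O4 at the reactant end of the path and then a charge of -0.55 e on O4 at the transition state. Between the molecules, partner A has taken up 0.36 e of charge at the transition state, and partner B has given up 0.36 e of charge at the transition state. On these charges, the forecast that the main interaction would be donation from O4 into C5 does not hold: the net flow runs from partner B to partner A. Turning to the motion at the saddle point, of the stretching of the two forming bonds in the imaginary mode, C5-O4 makes up 92%. Along the path the bonds change in one stage, and along the path C7-C9 changes before C5-O4. C7-C9 stands at 79% of its change in bond order at the transition state, and C5-O4 stands at 16% of its change in bond order. The two forming bonds have made 47% of their change in bond order on average. The blind forecast that the transition state would be central holds: this is a central transition state.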